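Read the groups on the reacting atoms straight from the drawing: `C[C:6](=[O:4])/[CH:5]=[CH:1]\[O:3][SiH2:8]c1ccco1>>C/[C:6]([O:4][SiH2:8]c1ccco1)=[CH:5]/[CH:1]=[O:3]`. The step drawn here, read from left to right, is a 1,5-shift of a silyl group between the two oxygens of a silyl enol ether of a 1,3-dicarbonyl compound.

Take the left-hand molecule from its methyl end. C6 is a ketone carbon: it carries a methyl group, a double bond to O4 and a single bond to C5. O4 has no other partner in this structure. C5 and C1 each bear one hydrogen and are joined by a double bond, drawn with C6 and O3 cis across it. O3 is the enol oxygen, singly bonded to C1 and to Si8. Si8 bears two hydrogens and a furan ring, attached through the ring carbon next to the furan oxygen. That ring has five atoms, four carbons and one oxygen, and none of them changes a bond in this step. No atom in the drawing carries a formal charge. The reacting atoms make a chain of five, O4, C6, C5, C1 and O3, with Si8 attached at the O3 end.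

Silicon changes partners: O4-Si8 forms and O3-Si8 breaks. Along the chain the bond orders change as well: C6-C5 rises to a double bond, C1-O3 rises to a double bond, O4-C6 drops to a single bond and C5-C1 drops to a single bond. Si8 keeps its two hydrogens and its furan ring, and the methyl group stays on C6.

The right-hand molecule has a new silyl enol ether at O4 and an aldehyde at C1. C1 now bears its hydrogen and a double bond to O3, and C6 bears the methyl group, O4 and a double bond to C5, drawn with O4 and C1 cis across it.

Counted from the reactant at its lowest located minimum; in this class one molecule passes through the saddle point; all at B3LYP-D3(BJ)/def2-SVP, geometries and harmonic frequencies too, as an ideal gas at 298.15 K and 1 atm. The Gibbs free energy of activation is the electronic barrier plus the changes in zero-point energy and thermal enthalpy, plus the entropy term, which is minus the temperature times the change in entropy. A correction of +0.9 kcal/mol leads from 5.6 kcal/mol in electronic energy to 6.5 kcal/mol in free energy. One molecule keeps its translation and nearly all its rotation: the entropy term alone comes to +1.6 kcal/mol. 106 reactions of the class are counted: their median correction is +1.2 kcal/mol, and four of five run from +0.4 kcal/mol to +2.2 kcal/mol; here it lies inside that range. A margin of 1.0 kcal/mol around the electronic barrier plus 1.2 kcal/mol took in at least four in five of these reactions: keep it for a further reaction. For this reaction the sum is 6.8 kcal/mol, the computed barrier 6.5 kcal/mol: a gap of 0.3 kcal/mol, inside the margin.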